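`O=[C:7]1[N:1](CCC(F)(F)F)[C:3](=O)[N:5]1CCC(F)(F)F`

Each of the two ring nitrogens, N1 and N5, carries a chain of two methylene units capped by a trifluoromethyl group, and each of the two ring carbons, C3 and C7, carries a carbonyl oxygen. The step as drawn is `O=[C:7]1[N:1](CCC(F)(F)F)[C:3](=O)[N:5]1CCC(F)(F)F>>O=[C:7]=[N:1]CCC(F)(F)F.O=[C:3]=[N:5]CCC(F)(F)F`. As drawn, from left to right, this step is an uncatalysed cycloreversion of an isocyanate dimer (a 1,3-diazetidine-2,4-dione), computed in the gas phase. The ring has four atoms, with N1 and N5 linked through both C3 and C7. The two molecules on the right arise when N1-C3 breaks and C7-N5 breaks, while N1-C7 rises to a double bond and N5-C3 rises to a double bond. The two halves of the ring are drawn alike, so the drawing alone separates neither breaking bond from the other.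

How many stages does the path have? The path runs in one stage. The ring starts with N1-C3 measuring 1.42 Å at the reactant end of the path and C7-N5 measuring 1.42 Å. How far apart do these atoms stand at the saddle point? The optimised structure has N1-C3 at 1.70 Å and C7-N5 at 2.31 Å at the transition state. To follow the bonds themselves, note that the bond orders are of Wiberg's kind, in the IAO basis and the charges are IAO charges. Which of the two breaking bonds changes first? Along the path C7-N5 changes before N1-C3. In numbers, the bond order of N1-C3 at the transition state, 0.54, is larger than that of C7-N5, 0.14. N1-C3 stands at 46% of its change in bond order at the transition state, and C7-N5 stands at 87% of its change in bond order. Where between reactant and products does this point lie? This is a late transition state.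

Which atoms take up charge as the ring opens? The ring nitrogen N5 carries -0.26 e on N5 at the reactant end of the path and -0.46 e on N5 at the transition state. Its partner C7 carries 0.52 e on C7 at the reactant end of the path and 0.59 e on C7 at the transition state.

How high is the climb? Unless the sentence names something else, read every energy as electronic energy at B3LYP-D3(BJ)/def2-SVP in the gas phase and every barrier as measured from the reactant at its lowest located minimum. The calculation gives a 36.6 kcal/mol barrier above the reactant at its lowest located minimum, in electronic energy at B3LYP-D3(BJ)/def2-SVP in the gas phase. And where does the step end? It ends with an 18.0 kcal/mol reaction energy between the separate, relaxed molecules of the two sides, in electronic energy at B3LYP-D3(BJ)/def2-SVP in the gas phase.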